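`C[B:8](C)[O:2][CH:1]=[CH2:6].COC(=O)OC[CH:5]=[O:3]`

Start with the ring of six atoms in which the bonds change: C5, C6, C1, O2, B8 and O3. Here is the reaction as drawn: `C[B:8](C)[O:2][CH:1]=[CH2:6].COC(=O)OC[CH:5]=[O:3]>>COC(=O)OC[C@H:5]([CH2:6][CH:1]=[O:2])[O:3][B:8](C)C`. As drawn, from left to right, this step is an aldol addition of a boron enolate to an aldehyde over a ring of six in which boron passes from the enolate's oxygen to the aldehyde's.

What do you have on the left? Two molecules. One is the boron enolate, where O2 links the vinyl carbon C1 to boron, B8, and C6 is the methylene end of the carbon-carbon double bond. Boron carries two methyl groups. The other is the aldehyde, with its carbonyl group made of C5 and O3. On C5 you find a methylene group, and through its oxygen that methylene carries a methyl carbonate group.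

And on the right? One molecule, which is again an aldehyde, but now the carbonyl group is made of C1 and O2. The dimethylboryl group sits on O3, and C5 is a stereocentre, drawn with one configuration.

Which bonds are new? C6-C5 forms, joining the methylene end of the enolate to the carbonyl carbon of the aldehyde. B8-O3 forms as well, giving boron to the oxygen of the aldehyde. Which bond is gone? O2-B8 breaks. In the same step C1-O2 rises to a double bond, C6-C1 drops to a single bond, and O3-C5 drops to a single bond.

Everything here is at B3LYP-D3(BJ)/def2-SVP in the gas phase, the geometries and harmonic frequencies too; the class is one in which two molecules become one; a reaction energy here is the product side's energy less the reactant side's, taken between the separate, relaxed molecules of the two sides. The correction of this step is +3.5 kcal/mol: its reaction energy is -32.3 kcal/mol in electronic energy and -28.8 kcal/mol with zero-point energy. Zero-point energy is what vibrations hold even at absolute zero, and the correction is its change from the reactant side to the product side; one molecule made from two has more vibrations than the two had together. Over all 30,156 computed steps in which two molecules become one, whatever their class, none larger than 28 non-hydrogen atoms, the corrections have their median at +4.5 kcal/mol; +3.4 kcal/mol to +5.6 kcal/mol holds four in five; a step of an unknown class can go by the rule by the count of molecules: add 4.5 kcal/mol to its electronic reaction energy, with a margin of 1.1 kcal/mol. That count is mostly of cycloadditions, though, and a whole class of any kind can lie outside its margin. For the 70 steps counted in this class alone the correction has a median of +4.2 kcal/mol and spans +3.3 kcal/mol to +4.8 kcal/mol in four cases of five; this step lies inside that range. To estimate the reaction energy with zero-point energy of a further step of this class, add 4.2 kcal/mol to its electronic reaction energy and allow a margin of 0.9 kcal/mol, and at least four in five of the counted corrections lie that near the median; what the margin covers is the correction's spread, not the error of a reaction energy. The rule by the count of molecules, worked on this step, gives -27.8 kcal/mol where the calculation has -28.8 kcal/mol: 1.0 kcal/mol apart, inside that rule's margin of 1.1 kcal/mol. The class's rule yields -32.3 kcal/mol plus 4.2 kcal/mol, that is -28.1 kcal/mol, and leaves 0.7 kcal/mol to the computed -28.8 kcal/mol: inside the class's margin of 0.9 kcal/mol; of the two the class's rule lands nearer.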